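Start from the drawing: `CO[C@@H:3]1[C:8](=O)[CH:7]=[C:2]1O[Si](C)(C)C>>CO/[CH:3]=[C:2](\O[Si](C)(C)C)[CH:7]=[C:8]=O`. The forecaster thought that this ring would open on heat alone. The forecaster reasoned that the methoxy group on its saturated carbon should decide the sense of rotation. It expected that group to turn outward on the path drawn.

What does the drawing itself say? The reactant holds a four-membered ring of carbon atoms. C8 carries the carbonyl oxygen, C3 carries the methoxy group and one hydrogen, C2 carries the trimethylsiloxy group, and C7 carries one hydrogen. C2 and C7 share the double bond of the ring. Going to the product, C8-C3 breaks and C7-C2 drops to a single bond. C2-C3 rises to a double bond, and C8-C7 rises to a double bond. The open chain has the ketene at C8 on one end and the methoxy-bearing carbon C3 on the other.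

As drawn, from left to right, this step is an electrocyclic ring opening of a cyclobutenone to a vinylketene.

How high should the climb be? The forecaster reasoned that the ring carbonyl would stabilise the developing ketene fragment. It thought that the same group would weaken the breaking bond. The forecaster argued that the outward-turning methoxy group should push electron density into the emerging pi system. It reasoned that the trimethylsiloxy group would act as a further donor, so that the breaking bond would lengthen readily. The forecaster judged that these effects would set the height of the barrier.

What should the saddle point look like? The forecaster pictured C8-C3 as stretched at that point. It expected the new conjugation to be only partly formed. The forecaster guessed a distance for the breaking bond from that picture. It concluded that such a structure would stand midway between the closed ring and the open vinylketene.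

With that, the calculation can speak. Energies are given in free energy (low modes after Grimme, 1 M) at ωB97M-V/def2-TZVP//B3LYP-D3(BJ)/def2-SVP in the gas phase, unless something else is named, and a barrier is counted from the reactant at its lowest located minimum. The path has a single stage, and the saddle point on it carries a single imaginary frequency of 434i cm-1.

How high is the climb? The barrier in free energy (low modes after Grimme, 1 M) above the reactant at its lowest located minimum in the gas phase, always with the saddle point and the minima on both sides as optimised at B3LYP-D3(BJ)/def2-SVP, comes to 21.9 kcal/mol at B3LYP-D3(BJ)/def2-SVP, 19.7 kcal/mol at B3LYP-D3(BJ)/def2-TZVP, 22.6 kcal/mol at PBE0-D3(BJ)/def2-TZVP, 26.9 kcal/mol at ωB97X-D/def2-SVP and 25.2 kcal/mol at ωB97M-V/def2-TZVP. The blind forecast of 27.0 kcal/mol for the barrier in free energy (low modes after Grimme, 1 M) above the reactant at its lowest located minimum at ωB97M-V/def2-TZVP//B3LYP-D3(BJ)/def2-SVP in the gas phase came out 1.8 kcal/mol too high, which counts as a hit.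

What does a surrounding continuum do to that barrier? Going from the gas phase to the SMD (solvation model based on density) continuum model of acetonitrile at B3LYP-D3(BJ)/def2-SVP, in electronic energy, moves the barrier, counted from the reactant at its lowest located minimum, by 0.4 kcal/mol, which counts as about the same. Going from the gas phase to the SMD (solvation model based on density) continuum model of toluene at B3LYP-D3(BJ)/def2-SVP, in electronic energy, moves the barrier, counted from the reactant at its lowest located minimum, by 0.6 kcal/mol, which counts as about the same.

How do the two ends of the path compare? The closed ring and the open chain stand apart by a reaction energy of 2.7 kcal/mol in free energy (low modes after Grimme, 1 M) between the separate, relaxed molecules of the two sides at ωB97M-V/def2-TZVP//B3LYP-D3(BJ)/def2-SVP in the gas phase.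

How stretched is the breaking bond at the top of the climb? The optimised structures have C8-C3 measuring 1.58 Å at the reactant end of the path, and then C8-C3 measuring 2.12 Å at the transition state. The forecast of 2.10 Å for C8-C3 came out 0.02 Å too short, which counts as a hit.

What happens to the electrons on the two carbons of that bond? By bond order is meant the Wiberg bond order in the IAO basis, by charge the IAO charge, at B3LYP-D3(BJ)/def2-SVP. The carbonyl carbon holds 0.34 e on C8 at the reactant end of the path and 0.36 e on C8 at the transition state. The methoxy-bearing carbon holds 0.03 e on C3 at the reactant end of the path and -0.05 e on C3 at the transition state.

Where, then, does the saddle point stand between the two ends? The breaking bond appears as C8-C3 with a bond order of 0.39, and C8-C3 stands at 58% of its change in bond order. The three bonds that change order show C8-C7 with a bond order of 1.38, C2-C3 with a bond order of 1.24 and C7-C2 with a bond order of 1.28. The blind forecast that the transition state would be central holds: this is a central transition state.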